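Bonds to make and break in `C[N:8]=[N+:5]=[N-:3].COc1cccc([C:2]#[CH:1])c1>>COc1cccc(-[c:2]2[n:3][n:5][n:8](C)[cH:1]2)c1`: N8-C1 and N3-C2 are new, and no bond is gone outright. As drawn, from left to right, this step is a 1,3-dipolar cycloaddition of an azide to an alkyne.

The azide, `C[N:8]=[N+:5]=[N-:3]`, is a chain of three nitrogens with a methyl group on N8; N5 carries the formal plus charge and N3, the chain end, the formal minus. N3 has nothing else on it, and neither has N5. The alkyne, `[CH:1]#[C:2]c1cccc(OC)c1`, is a benzene ring with two substituents meta to each other, a methoxy group and the alkyne. Its C1 end carries a hydrogen, and C2 is the carbon attached to the benzene ring. The product, `COc1cccc(-[c:2]2[cH:1][n:8](C)[n:5][n:3]2)c1`, is a neutral triazole, one five-membered ring with three nitrogens and two carbons. Note the connectivity: the methyl-bearing N8 is bonded to the hydrogen-bearing C1, and the bare N3 to the aryl-bearing C2. The formal charges of the azide are gone. C1-C2, a triple bond in the alkyne, is a ring bond in the product; N8-N5 and N5-N3, drawn double in the azide, are ring bonds too.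

Each reaction energy is taken between the separate, relaxed molecules of the two sides; the geometries come from B3LYP-D3(BJ)/def2-SVP and stay the same at both levels; electronic energies in the gas phase are used throughout. This step's reaction energy reads -76.5 kcal/mol at B3LYP-D3(BJ)/def2-SVP and -68.1 kcal/mol at B3LYP-D3(BJ)/def2-TZVP; the shift is +8.4 kcal/mol. In this class, with 427 steps counted, the median shift is +8.2 kcal/mol and eight of ten fall between +7.1 kcal/mol and +9.3 kcal/mol; among those counted, this step lies inside that span. Given a further step of the class, the class's rule gives its reaction energy at B3LYP-D3(BJ)/def2-TZVP as the one at B3LYP-D3(BJ)/def2-SVP plus 8.2 kcal/mol, allowing 1.1 kcal/mol, that span's farthest reach from its median; that margin is on the change of level alone. Applied to this step, the rule turns -76.5 kcal/mol into -68.3 kcal/mol (plus 8.2 kcal/mol); the value computed at B3LYP-D3(BJ)/def2-TZVP is -68.1 kcal/mol; the difference, 0.2 kcal/mol, is inside the margin.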